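Both paths start from the same connectivity and change the same bonds. In `c1cc([C@@H:8]([CH:2]=[CH2:6])[O:3][C:5]#[N:1])ccn1` the carbon C8 carries three groups that matter here: the pyridyl ring, the vinyl group made of C2 and C6, and the cyanate oxygen O3, which is joined through C5 to the terminal nitrogen N1. The chain that runs from N1 through C5, O3, C8 and C2 to C6 counts six atoms, and its two ends are free to meet. In the rearrangement N1-C6 forms and O3-C8 breaks. Along with this, C8-C2 rises to a double bond, C2-C6 drops to a single bond, C5-O3 rises to a double bond, and the triple bond N1-C5 is drawn as a double bond in the product. The cyanate becomes an isocyanate, now attached to the methylene carbon C6, and the new alkene stands next to the pyridyl ring. In each case the reacting atoms form a ring of six atoms at the transition state.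

The fork lies in the geometry of the new double bond C8-C2. The Z-alkene path, written out as `c1cc([C@@H:8]([CH:2]=[CH2:6])[O:3][C:5]#[N:1])ccn1>>c1cc(/[CH:8]=[CH:2]\[CH2:6][N:1]=[C:5]=[O:3])ccn1`, ends in `O=C=NC/C=C\c1ccncc1`. The E-alkene path, written out as `c1cc([C@H:8]([CH:2]=[CH2:6])[O:3][C:5]#[N:1])ccn1>>c1cc(/[CH:8]=[CH:2]/[CH2:6][N:1]=[C:5]=[O:3])ccn1`, ends in `O=C=NC/C=C/c1ccncc1`. The starting cyanates in these two drawings are mirror images, but either enantiomer can take either path. With the list of changing bonds identical, the open questions are few. How far has each of the two main bonds come at each saddle point? Do the charges on the reacting atoms tell the two saddle points apart? How high is each barrier from the common zero, and what is the energy of each product relative to the cyanate?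

The bonds come before the energies, and one convention is needed for them: by bond order is meant the Wiberg bond order in the IAO basis, by charge the IAO charge, at B3LYP-D3(BJ)/def2-SVP. On the Z-alkene path the calculation finds that at the Z-alkene transition state, N1-C6 is less advanced than O3-C8. The same question put to the other saddle point has its own answer: O3-C8 is further along than N1-C6 at the E-alkene transition state. As for the place of the saddle point along the change from cyanate to isocyanate, the transition state is early in both paths. Set side by side in these descriptors, the two paths are about the same in the share of its change in bond order that N1-C6 has made, the share of its change in bond order that O3-C8 has made, the charge on N1, the charge on O3, the charge on C8 and the charge on C6, all at the transition state. What the electronic descriptors show about the source of any gap in energy ends with that statement, and this discussion adds nothing to it.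

The energies need a convention as well: energies are given in electronic energy at ωB97M-V/def2-TZVP//B3LYP-D3(BJ)/def2-SVP in the gas phase, unless something else is named, and a barrier is counted from the reactant at its lowest located minimum. The question of the two barriers comes next, and the computed comparison is that going from the E-alkene path to the Z-alkene path raises the barrier in electronic energy above the reactant at its lowest located minimum at ωB97M-V/def2-TZVP//B3LYP-D3(BJ)/def2-SVP in the gas phase by 2.8 kcal/mol, from 16.1 kcal/mol to 18.9 kcal/mol. On that basis, the E-alkene path is favoured over the Z-alkene path, of the paths computed. This verdict concerns two computed saddle points in the named medium and nothing beyond them.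

The product side can be asked about separately. Both isocyanates hold the same bonds and differ only in the arrangement about C8-C2, and for them the reaction energy in electronic energy between the separate, relaxed molecules of the two sides at ωB97M-V/def2-TZVP//B3LYP-D3(BJ)/def2-SVP in the gas phase on the E-alkene path, -29.3 kcal/mol, is lower than that on the Z-alkene path, -27.4 kcal/mol.

A last point is how the comparison of barriers looks when the energies are taken at the level used for the geometries themselves. There, the barrier in electronic energy above the reactant at its lowest located minimum at B3LYP-D3(BJ)/def2-SVP in the gas phase on the E-alkene path, 10.7 kcal/mol, is lower than that on the Z-alkene path, 13.0 kcal/mol.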